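How high is the barrier of this step, and what do I allow for on a next one of its kind?

Start from the drawing, before any energy comes in: `[BH3-:7][NH3+:9].C[C:5](CC(F)(F)F)=[O:8]>>[BH2:7][NH2:9].C[C@H:5](CC(F)(F)F)[OH:8]`. As drawn, from left to right, this step is a transfer of two hydrogens from an amine borane to a carbonyl group.

Take the left-hand partner. B7 and N9 are joined by a single bond, boron carries a formal negative charge and nitrogen a formal positive one, and each of the two atoms bears three hydrogens. Two of those hydrogens are named here for the atoms they start on: H7 sits on B7 and H9 sits on N9. Neither boron nor nitrogen bears any carbon group.

The other partner is a ketone with a chain of four carbons. Its carbonyl carbon C5 bears a methyl group on one side and, on the other, a methylene group carrying a trifluoromethyl group. The three fluorines therefore stand on the end carbon of the chain, and none of them sits on a reacting atom. O8 is joined to C5 by a double bond and bears nothing else.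

Now read across the arrow, one hydrogen at a time. B7-H7 breaks and H7-C5 forms, which takes a hydrogen from boron to carbon. H9-N9 breaks and H9-O8 forms, which takes a hydrogen from nitrogen to oxygen. C5-O8 drops to a single bond.

On the right, C5 is a stereocentre, drawn with one configuration, and bears the former H7 as its new substituent. O8 is now a hydroxyl oxygen bearing the former H9. Boron and nitrogen, still joined, bear two hydrogens each and are drawn without formal charges.

The geometries come from B3LYP-D3(BJ)/def2-SVP; the barriers, electronic energies in the gas phase, count from the complex of the two partners. Counted from the separated molecules this step's barrier at B3LYP-D3(BJ)/def2-SVP is negative, -1.5 kcal/mol: the two first bind to a complex 13.5 kcal/mol below them, and the saddle point still lies below where they started; so the barriers here count from that complex. Keep basis-set superposition in mind: with a double-zeta basis, partners that sit close use each other's basis functions, so the complex and the saddle point both come out a few kcal/mol too low relative to the separated molecules. This step's barrier reads 12.0 kcal/mol at B3LYP-D3(BJ)/def2-SVP and 16.1 kcal/mol at ωB97M-V/def2-TZVP, a move by +4.1 kcal/mol. That move has a median of +3.4 kcal/mol in its class (155 steps computed alike) and runs from +2.4 kcal/mol to +4.3 kcal/mol in eight of ten: this step lies inside that span. Add the class's median to a barrier at B3LYP-D3(BJ)/def2-SVP: in eight of ten or more of these steps the sum lay within 1.0 kcal/mol of the barrier at ωB97M-V/def2-TZVP; on a next step of the class allow for as much. For this step the sum is 15.4 kcal/mol and the barrier at ωB97M-V/def2-TZVP 16.1 kcal/mol: 0.7 kcal/mol apart, within the allowance; taken as it is, the barrier at B3LYP-D3(BJ)/def2-SVP misses that at ωB97M-V/def2-TZVP by 4.1 kcal/mol; this step is itself among the 155 steps counted.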